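`CC(=O)N(C)[C:8]1=[CH:3][CH2:9]S[CH2:6]1`

A: The reactant has a five-membered ring holding one sulfur. C9 and C6 flank that sulfur, and each carries a hydrogen of interest, H9 on C9 and H6 on C6. C8 sits next to C6 and bears the amide nitrogen with its methyl and acetyl groups. C8 is double-bonded to C3, and C3 is joined to C9. The reaction as drawn is `CC(=O)N(C)[C:8]1=[CH:3][CH2:9]S[CH2:6]1>>CC(=O)N(C)[c:8]1[cH:3][cH:9]s[cH:6]1.[H][H]`.

B: And what kind of step is that?

A: The step drawn here, read from left to right, is a loss of dihydrogen from a five-membered ring (a 1,4-elimination across the ring). H9-H6 forms, while H9-C9 and C6-H6 break.

B: What would one expect from the structures alone?

A: One would expect a cyclic shift of electrons through H9-C9, the C3-C8 double bond and C6-H6. The forecaster reasoned that this shift would be allowed and would pass a single transition state with no intermediate.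

B: And the price of it?

A: The forecaster reasoned that two strong carbon-hydrogen bonds would have to stretch before H9-H6 and the new ring paid anything back. It thought a thiophene would repay less than a benzene.

B: Would the two carbon-hydrogen bonds differ?

A: The forecaster thought the amide nitrogen on C8 would loosen H9 on C9 slightly through C3. It expected the sulfur lone pairs to act equally on C9 and C6. These effects should partly cancel, so H9-C9 and C6-H6 should break in step, with H9-H6 forming as they break.

B: And the transition state?

A: The forecaster pictured both hydrogens partly transferred. That transition state should lie centrally on the path, and the path should run in one stage.

B: Then let us follow the calculation along the path.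

A: The setting, unless another is named: electronic energy, B3LYP-D3(BJ)/def2-SVP, the gas phase, with a barrier measured from the minimum at the reactant end of the path. The bond orders are of Wiberg's kind, in the IAO basis.

B: Where do H9 and H6 stand at the first point we look at?

A: 2% into the stretch of the path in which the bonds change, the electronic energy at B3LYP-D3(BJ)/def2-SVP in the gas phase stands at 28.7 kcal/mol above the minimum at the reactant end of the path; H9-H6 is 1.57 Å long (bond order 0.05), H9-C9 is 1.20 Å long (0.87), C6-H6 is 1.19 Å long (0.87).

B: Where does the transition state lie?

A: 36% of the stretch of the path in which the bonds change lies before the transition state.

B: How high does it stand?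

A: One calculation gives a barrier that comes to 61.8 kcal/mol above the minimum at the reactant end of the path, in electronic energy at ωB97M-V/def2-TZVP//B3LYP-D3(BJ)/def2-SVP in the gas phase. The path itself has a barrier that comes to 58.3 kcal/mol above the minimum at the reactant end of the path, in electronic energy at B3LYP-D3(BJ)/def2-SVP in the gas phase. The blind forecast of 47.0 kcal/mol for the barrier in electronic energy above the minimum at the reactant end of the path at B3LYP-D3(BJ)/def2-SVP in the gas phase lies 11.3 kcal/mol under the calculated value.

B: Do H9-C9 and C6-H6 change together?

A: The blind forecast that the two bonds would change together along the path holds: along the path H9-C9 and C6-H6 change together. H9-C9 is half changed at 35% of the stretch of the path in which the bonds change, and C6-H6 is half changed at 35% of that stretch.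

B: How far have the bonds come at the transition state?

A: The blind forecast that the transition state would be central holds: at the transition state the three forming and breaking bonds stand, on average, at 50% of their change in bond order; under 40% counts as early and over 60% as late, so it is central; the per cent of the stretch measures something else, the place on the way.

B: How many stages does the path have?

A: The blind forecast that the path would run in one stage holds: the path runs in one stage.

B: Where do H9 and H6 stand at the last point we look at?

A: 98% into the stretch of the path in which the bonds change, the electronic energy at B3LYP-D3(BJ)/def2-SVP in the gas phase stands at 33.4 kcal/mol above the minimum at the reactant end of the path; H9-H6 is 0.77 Å long (bond order 0.93), H9-C9 is 2.16 Å long (0.04), C6-H6 is 2.13 Å long (0.05). From the point at 98% of that stretch the energy has 19.5 kcal/mol yet to fall to the minimum at the product end of the path. The step has a 13.9 kcal/mol reaction energy between the minima at the two ends of the path, in electronic energy at B3LYP-D3(BJ)/def2-SVP in the gas phase.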